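`O=[S:3]1(=O)[CH2:2][CH:7]=[CH:8][C:9](c2ccccc2)=[CH:1][CH2:6]1>>O=[S:3]=O.c1ccc(/[C:9](=[CH:8]/[CH:7]=[CH2:2])[CH:1]=[CH2:6])cc1`

`O=[S:3]1(=O)[CH2:2][CH:7]=[CH:8][C:9](c2c(F)c(F)c(F)c(F)c2F)=[CH:1][CH2:6]1>>O=[S:3]=O.Fc1c(F)c(F)c(/[C:9](=[CH:8]/[CH:7]=[CH2:2])[CH:1]=[CH2:6])c(F)c1F`

One class holds both reactions shown: taken from left to right as drawn, either one is a cheletropic loss of sulfur dioxide from a 2,7-dihydrothiepine 1,1-dioxide to a hexa-1,3,5-triene whose middle double bond is cis along the chain.

What stays the same in the phenyl member and the pentafluorophenyl member is the core of the job: one ring molecule on the left-hand side, two molecules on the right-hand side. The left-hand molecule is a seven-membered ring of six carbons and one sulfur, and that sulfur carries two oxygens. In the ring, S3 is joined to the two methylene carbons C2 and C6, and C7-C8 and C9-C1 are drawn as double bonds. The right-hand side holds sulfur dioxide, made up of S3 and its two oxygens, and an open carbon chain that runs C2, C7, C8, C9, C1, C6.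

For both members the changes are the same. C2-S3 and C6-S3 break, and these are the two bonds that are gone. C2-C7, C8-C9 and C1-C6 each rise to a double bond, while C7-C8 and C9-C1 each drop to a single bond. No bond joins two atoms that were unconnected on the left.

The one group that changes is the aryl ring on C9: phenyl in the phenyl member, and the same ring with five fluorines in place of its five hydrogens in the pentafluorophenyl member. On both sides that group sits on C9, an atom of C8-C9 and C9-C1. C9 is two bonds away from C6 and three bonds away from C2, the carbons that lose sulfur.

Only the kind of energy changes; level and medium stay B3LYP-D3(BJ)/def2-SVP and the gas phase; a difference of 1.0 kcal/mol or less is too close to call; above that, the lower reaction energy is the more negative or less positive one; both reaction energies are defined alike: the difference between the separate, relaxed molecules of the two sides, with the left-hand side subtracted; the same structures, optimised at B3LYP-D3(BJ)/def2-SVP, are used for both kinds of energy, and the harmonic frequencies come from that level; each free energy is that of ideal gases at 1 atm and 298.15 K; two product molecules have more free motion than the one reactant had, and only the free energy counts that gain of entropy.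

In electronic energy the phenyl member shows a reaction energy of 14.0 kcal/mol, the pentafluorophenyl member one of 12.0 kcal/mol; the two differ by 2.0 kcal/mol, with the pentafluorophenyl member the lower.

For the reaction energy in free energy the calculation returns -3.9 kcal/mol for the phenyl member and -5.7 kcal/mol for the pentafluorophenyl member; the pentafluorophenyl member's reaction energy is the lower of the two, by 1.8 kcal/mol.

Run the pentafluorophenyl member's reaction forwards and the phenyl member's backwards, on paper: the energy of that exchange is the pentafluorophenyl member's reaction energy less the phenyl member's.

The shifts from electronic energy to free energy are -17.9 kcal/mol (the phenyl member) and -17.7 kcal/mol (the pentafluorophenyl member): the difference goes from -2.0 kcal/mol to -1.8 kcal/mol, a change of 0.2 kcal/mol.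

The count for this class covers 128 pairs built from 92 reactions: signs aside, the median is 17.9 kcal/mol for a reaction energy's shift and 0.3 kcal/mol for a difference's change, and 0.7 kcal/mol bounds the change in eight pairs out of ten; a lower member can be named in electronic energy in 82 pairs: in free energy the same member is lower in 75, the other in none, and the call is too close in 7; this pair was itself counted.

Looking ahead to the next pair of this class, no correction is applied: the difference in electronic energy is taken over in free energy, and eight times out of ten that misses by 0.7 kcal/mol or less; of the 82 ranked pairs the ranking survives in 75; single reaction energies are shifted at least twice as much, 17.9 kcal/mol against 0.3 kcal/mol in the median; whether the harmonic treatment is right in itself, these counts do not say.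

This pair: a change of 0.2 kcal/mol in the difference, within the 0.7 kcal/mol that covers eight pairs in ten; the pentafluorophenyl member stays the lower member, in electronic energy and in free energy.

How often such an estimate holds was counted on some computed cases of the class; for further cases it may hold less often.

For steps of this kind the more reliable ωB97M-V/def2-TZVP puts the electronic reaction energy about 7 kcal/mol higher than B3LYP-D3(BJ)/def2-SVP does, which would make it about +21 kcal/mol for the phenyl member and about +19 kcal/mol for the pentafluorophenyl member. In free energy that makes about +3 kcal/mol for the phenyl member, which is uphill, not downhill. In free energy that makes about +1 kcal/mol for the pentafluorophenyl member, too near zero to call uphill or downhill.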